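Let us put on the board what the forecaster could see, and what not. It had the drawn structures, the list of bonds that change, the method and the medium, and no number of the calculation.

The reactant is `C[C@H]1CCO1`, a four-membered ring with one oxygen. With labels it is `C1[CH2:7]O[C@H:6]1[CH3:4]`. C6 and C7 are the two ring carbons next to the oxygen. C6 carries the methyl carbon C4, and C7 carries H7. In this step C4-C6 breaks, C7-H7 breaks, and C4-H7 forms. What leaves is methane, `[CH4:4]`, and what stays is `[CH:7]1=[O+][CH-:6]C1`, drawn with a positive formal charge on oxygen and a negative one on C6. The reacting atoms close a ring of five atoms at the transition state: C4, C6, the oxygen, C7 and H7.

Now the forecast. The forecaster reasoned that the ring fragment, with its formal charges on neighbouring atoms, would make the product side very costly. The forecaster argued that two strong bonds would be given up for one bond in methane and a weak interaction between carbon and oxygen. From that cost it expected a transition state that would be late, with the bond from methyl to ring largely gone and the hydrogen pulled well away from its ring carbon. The forecaster held that extruding methane from a saturated skeleton should demand a great deal of energy, and that this product should push the barrier to the upper end of what such steps ask.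

We turn to what the calculation gives, geometry to begin with. At the saddle point we find lengths of 1.38 Å for C4-H7 and 2.45 Å for C4-C6 and 1.40 Å for C7-H7 at the transition state. For reference, the starting ring has C4-C6 measuring 1.51 Å at the reactant end of the path and C7-H7 measuring 1.10 Å. The saddle point carries a single imaginary frequency of 1456i cm-1. In that motion, C4-H7 makes up 57% of the stretching of the three forming and breaking bonds in the imaginary mode, and C7-H7 makes up 43% of the stretching of the three forming and breaking bonds in the imaginary mode. As for the bond from methyl to ring, C4-C6 makes up 0% of the stretching of the three forming and breaking bonds in the imaginary mode.

How far have the bonds changed? A word on conventions: bond orders are Wiberg bond orders in the IAO basis and charges are IAO charges, at B3LYP-D3(BJ)/def2-SVP. The calculation gives a bond order of 0.49 for C4-H7 at the transition state, a bond order of 0.34 for C4-C6 and a bond order of 0.46 for C7-H7. For the hydrogen in flight, at the transition state, C7-H7 and C4-H7 are about equally far along. Over the whole set, on average the three forming and breaking bonds stand at 57% of their change in bond order at the transition state. The methyl carbon is worth a look too: the calculation puts -0.39 e on C4 at the reactant end of the path and -0.57 e on C4 at the transition state. On the course of the path, the path runs in one stage.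

Now we need energies, and again a convention: unless something else is named, an energy here is an electronic energy at M06-2X/def2-TZVP on geometries from B3LYP-D3(BJ)/def2-SVP in the gas phase, and a barrier is counted from the minimum at the reactant end of the path. The calculation gives a barrier of 103.1 kcal/mol in electronic energy above the minimum at the reactant end of the path at M06-2X/def2-TZVP//B3LYP-D3(BJ)/def2-SVP in the gas phase. Across the step it gives a reaction energy of 80.4 kcal/mol in electronic energy between the minima at the two ends of the path at M06-2X/def2-TZVP//B3LYP-D3(BJ)/def2-SVP in the gas phase.

That leaves us to go through the guesses one by one. On the height of the climb, the blind forecast of 98.0 kcal/mol for the barrier in electronic energy above the minimum at the reactant end of the path at M06-2X/def2-TZVP//B3LYP-D3(BJ)/def2-SVP in the gas phase came out 5.1 kcal/mol too low. On the look of the saddle point, the blind forecast that the transition state would be late does not hold: the transition state is central. On the departing methyl group, the blind forecast of 2.25 Å for C4-C6 at the transition state came out 0.20 Å too short. On the hydrogen leaving its ring carbon, the forecast of 1.45 Å for C7-H7 came out 0.05 Å too long, which counts as a hit.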